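`C[C@@H:1]1[CH:8]=[C:4](C2CC2)[CH2:5][S:3]1(=O)=O>>C/[CH:1]=[CH:8]/[C:4](C1CC1)=[CH2:5].O=[S:3]=O`

`CC(=O)OC[C:4]1=[CH:8][C@H:1](C)[S:3](=O)(=O)[CH2:5]1>>CC(=O)OC[C:4](/[CH:8]=[CH:1]/C)=[CH2:5].O=[S:3]=O`

Read from left to right, both reactions drawn here are of one class: each is a cheletropic loss of sulfur dioxide from a 3-sulfolene to a diene.

Same core in the cyclopropyl member and the acetoxymethyl member. Each reactant is a five-membered ring of four carbons and one sulfur, and the sulfur carries two oxygens. The labels mean the same atoms in both: S3 sits between C1 and C5, C1 carries a methyl group, C5 is a plain methylene, and the ring double bond runs between C8 and C4. Two bonds break, C1-S3 and C5-S3, and no new bond forms between atoms that were apart. In the carbon chain, C1-C8 rises to a double bond, C4-C5 rises to a double bond, and C8-C4 drops to a single bond.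

One group differs, the one on C4. The cyclopropyl member carries a three-carbon ring there, joined through one of its carbons. The acetoxymethyl member carries a methylene linked through oxygen to an acetyl group. C4 keeps all its neighbours, and it stands directly next to C5, the atom that parts from S3. The products are sulfur dioxide, from S3 and its two oxygens, and an open-chain diene that keeps the methyl on C1 and the varied group on C4.

Gaps of 1.0 kcal/mol or less are left uncalled; the numbers compared are electronic energies in the gas phase; the two barriers have the same kind of zero: the reactant at its lowest located minimum; the geometries come from B3LYP-D3(BJ)/def2-SVP for both levels.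

At B3LYP-D3(BJ)/def2-SVP the calculation gives 18.3 kcal/mol for the cyclopropyl member and 16.2 kcal/mol for the acetoxymethyl member; the gap is 2.1 kcal/mol, and the lower barrier is the acetoxymethyl member's.

The cyclopropyl member's barrier stands at 23.3 kcal/mol and the acetoxymethyl member's at 22.2 kcal/mol at B3LYP-D3(BJ)/def2-TZVP; between the two lies a gap of 1.1 kcal/mol, the acetoxymethyl member being the lower.

Between B3LYP-D3(BJ)/def2-SVP and B3LYP-D3(BJ)/def2-TZVP the two barriers move by +5.0 kcal/mol (the cyclopropyl member) and +6.0 kcal/mol (the acetoxymethyl member); the gap between the two, counted as the acetoxymethyl member's barrier less the cyclopropyl member's, changes from -2.1 kcal/mol to -1.1 kcal/mol, by 1.0 kcal/mol.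

Over 397 counted pairs, made of 293 reactions of this class, the median size of a barrier's move is 5.1 kcal/mol, that of a gap's move 0.5 kcal/mol; 1.2 kcal/mol or less is the move of eight gaps in ten; among the 225 pairs with a called gap at B3LYP-D3(BJ)/def2-SVP the order is the same at B3LYP-D3(BJ)/def2-TZVP for 183, the other way round for none and too close to call for 42; this pair is among those counted.

Should a further pair of this class come up, the gap at B3LYP-D3(BJ)/def2-SVP stands for the gap at B3LYP-D3(BJ)/def2-TZVP, give or take 1.2 kcal/mol in eight cases of ten; against a gap's 0.5 kcal/mol, a barrier's own median move is 5.1 kcal/mol: twice as much or more; what is counted is what the change of level does to a pair's gap, not the error of either level.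

Worked on this pair: a move of 1.0 kcal/mol, within the allowance of 1.2 kcal/mol; the acetoxymethyl member has the lower barrier at B3LYP-D3(BJ)/def2-SVP and at B3LYP-D3(BJ)/def2-TZVP alike: the order holds.

How often such an estimate holds was counted on some computed cases of the class; for further cases it may hold less often.

On the same geometries the more reliable ωB97M-V/def2-TZVP gives barriers of 32.8 kcal/mol for the cyclopropyl member and 30.7 kcal/mol for the acetoxymethyl member.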